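The bonds to make in `C[C:4](=[CH2:3])[CH:8]=[O:7].CCS[CH:9]=[CH2:6]>>CCS[C@H:9]1[O:7][CH:8]=[C:4](C)[CH2:3][CH2:6]1` are C3-C6 and O7-C9. Nothing on the left comes apart completely: C3-C4 drops to a single bond, C8-O7 drops to a single bond, C6-C9 drops to a single bond, and C4-C8 rises to a double bond. The drawn product is a six-membered ring holding O7, with the ethylthio group on C9 and the methyl group on C4. As drawn, from left to right, this step is a hetero-Diels-Alder reaction of a heterodiene with an alkene.

The saddle point is exo, its reacting atoms forming a ring of six. The saddle point and the minima on both sides were optimised at B3LYP-D3(BJ)/def2-SVP, and every other level is a single point on those geometries. Open questions for later me: how high is the barrier, how much does that number depend on the level, and what is the reaction energy at each level? For these notes, unless the sentence names something else, read every energy as electronic energy at B3LYP-D3(BJ)/def2-SVP in the gas phase and every barrier as measured from the separated molecules.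

Shifts first, one level at a time, starting with the levels that carry the name of the geometry's own level. For the first of them, from B3LYP-D3(BJ)/def2-SVP to B3LYP/6-31G(d)//B3LYP-D3(BJ)/def2-SVP the barrier, counted from the separated molecules, rises by 6.7 kcal/mol; both barriers are in electronic energy in the gas phase. For the second, from B3LYP-D3(BJ)/def2-SVP to B3LYP-D3(BJ)/6-31G(d)//B3LYP-D3(BJ)/def2-SVP the barrier, counted from the separated molecules, moves by 0.2 kcal/mol: the two values count as about the same; both barriers are in electronic energy in the gas phase. Then come two levels sharing another name, and for the first of these, from B3LYP-D3(BJ)/def2-SVP to M06-2X/6-311+G(d,p)//B3LYP-D3(BJ)/def2-SVP the barrier, counted from the separated molecules, rises by 6.2 kcal/mol; both barriers are in electronic energy in the gas phase. For the second of that pair, from B3LYP-D3(BJ)/def2-SVP to M06-2X/def2-TZVP//B3LYP-D3(BJ)/def2-SVP the barrier, counted from the separated molecules, rises by 7.6 kcal/mol; both barriers are in electronic energy in the gas phase. The last level has a third name, and here from B3LYP-D3(BJ)/def2-SVP to PBE0-D3(BJ)/def2-SVP//B3LYP-D3(BJ)/def2-SVP the barrier, counted from the separated molecules, falls by 1.9 kcal/mol; both barriers are in electronic energy in the gas phase.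

Now, how high is the saddle point itself? With the geometry's own level at the head and the others in the same order, on the geometries optimised at B3LYP-D3(BJ)/def2-SVP, the saddle point's and those of the minima on both sides, the barrier in electronic energy above the separated molecules in the gas phase comes to 12.9 kcal/mol at B3LYP-D3(BJ)/def2-SVP, 19.6 kcal/mol at B3LYP/6-31G(d), 12.7 kcal/mol at B3LYP-D3(BJ)/6-31G(d), 19.1 kcal/mol at M06-2X/6-311+G(d,p), 20.5 kcal/mol at M06-2X/def2-TZVP and 11.0 kcal/mol at PBE0-D3(BJ)/def2-SVP.

Next, the step as a whole, from the two molecules on the left to `CCS[C@@H]1CCC(C)=CO1`. The calculation puts it at a reaction energy of -31.6 kcal/mol in electronic energy between the separate, relaxed molecules of the two sides at B3LYP-D3(BJ)/def2-SVP in the gas phase and a reaction energy of -24.0 kcal/mol in electronic energy between the separate, relaxed molecules of the two sides at B3LYP/6-31G(d)//B3LYP-D3(BJ)/def2-SVP in the gas phase. Next in the same order stand a reaction energy of -31.3 kcal/mol in electronic energy between the separate, relaxed molecules of the two sides at B3LYP-D3(BJ)/6-31G(d)//B3LYP-D3(BJ)/def2-SVP in the gas phase and a reaction energy of -31.8 kcal/mol in electronic energy between the separate, relaxed molecules of the two sides at M06-2X/6-311+G(d,p)//B3LYP-D3(BJ)/def2-SVP in the gas phase. For the remaining two levels, the computed values are a reaction energy of -30.5 kcal/mol in electronic energy between the separate, relaxed molecules of the two sides at M06-2X/def2-TZVP//B3LYP-D3(BJ)/def2-SVP in the gas phase and a reaction energy of -40.4 kcal/mol in electronic energy between the separate, relaxed molecules of the two sides at PBE0-D3(BJ)/def2-SVP//B3LYP-D3(BJ)/def2-SVP in the gas phase.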